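`CS[C:8](=[S:1])[O:5][CH2:6]/[CH:7]=[CH:4]/c1ccccc1`

S1-C4 has to be made and O5-C6 has to be broken in the step `CS[C:8](=[S:1])[O:5][CH2:6]/[CH:7]=[CH:4]/c1ccccc1>>CS[C:8]([S:1][C@H:4](c1ccccc1)[CH:7]=[CH2:6])=[O:5]`. As drawn, from left to right, this step is a [3,3] rearrangement of an O-allylic thiono compound to the S-allylic thiolo compound, drawn as one step.

On the left of the arrow, C8 carries a methylthio group, holds S1 by a double bond and holds O5 by a single bond. O5 is joined to the methylene carbon C6, C6 is joined to C7, and C7 is double-bonded to C4, which bears the phenyl ring. On the right, S1 is bonded to C4, which still bears the phenyl ring, and C6 and C7 make up a vinyl group on C4. C8-O5 rises to a double bond and S1-C8 drops to a single bond. C6-C7 rises to a double bond and C7-C4 drops to a single bond. Of the two sulfur atoms on C8, S1 is the one that enters a new bond; the other stays between C8 and its methyl group on both sides of the arrow. The atoms that take part run in one chain, S1, C8, O5, C6, C7, C4, and the new bond joins the two ends of that chain.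

What comes now is the calculation, followed along the path from the reactant end to the product end. The bond orders are of Wiberg's kind, in the IAO basis. Unless something else is named, an energy here is an electronic energy at B3LYP-D3(BJ)/def2-SVP in the gas phase and a barrier is counted from the minimum at the reactant end of the path. The atoms to look at along the path are S1 and C4, with O5 and C6 beside them. 3% of the way along the stretch of the path in which the bonds change, the electronic energy at B3LYP-D3(BJ)/def2-SVP in the gas phase lies 13.8 kcal/mol above the minimum at the reactant end of the path; S1-C4 measures 2.89 Å (bond order 0.04), O5-C6 measures 1.56 Å (0.79).

Where does the transition state lie? The transition state is reached at 34% of the stretch of the path in which the bonds change. Judged by how far the bond changes have come at the transition state, 46% on average (under 40% early, over 60% late), the transition state is central; the per cent of the stretch says where it lies on the way, which is another measure.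

How high is the barrier? The calculation arrives at a barrier of 23.3 kcal/mol at B3LYP-D3(BJ)/def2-SVP in the gas phase, in electronic energy, above the minimum at the reactant end of the path. Beside it stands a barrier of 29.5 kcal/mol at ωB97M-V/def2-TZVP//B3LYP-D3(BJ)/def2-SVP in the gas phase, in electronic energy, above the minimum at the reactant end of the path. In the transition state the reacting atoms form a ring of six atoms with the shape of a boat: the six lie roughly as in the boat form of cyclohexane, not as in its chair form.

Do S1-C4 and O5-C6 change together or one after the other? Along the path O5-C6 changes before S1-C4. O5-C6 is half changed at 25% of the stretch of the path in which the bonds change, and S1-C4 is half changed at 58% of that stretch. Along the path the bonds change in one stage.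

Read S1-C4 and O5-C6 once more. 75% of the way along the stretch of the path in which the bonds change, the electronic energy at B3LYP-D3(BJ)/def2-SVP in the gas phase lies 16.6 kcal/mol above the minimum at the reactant end of the path; S1-C4 measures 2.32 Å (bond order 0.62), O5-C6 measures 2.54 Å (0.04). The path goes on beyond the point at 75% of that stretch: the energy there is still 20.2 kcal/mol above the minimum at the product end of the path. The whole step comes to a reaction energy of -3.6 kcal/mol at B3LYP-D3(BJ)/def2-SVP in the gas phase, in electronic energy, between the minima at the two ends of the path.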